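`C[C:3](C)=[CH:1]N.C[NH:7][CH:9]=O`

Notes to self on this step. The ring in which everything changes has four atoms: C3, C1, N7 and C9. C3 and C1 are the two carbons of the double bond in `C[C:3](C)=[CH:1]N`; N7 and C9 are the nitrogen and the carbonyl carbon of the amide bond in `C[NH:7][CH:9]=O`. The product is `C[C:3](C)([CH:9]=O)[C@@H:1](N)[NH:7]C`, one molecule.

Reading off the drawings: C9-C3 forms, N7-C1 forms, N7-C9 breaks. C3-C1 drops to a single bond. In effect the amide bond is split and its two ends are placed on the two alkene carbons.

What sits on the reacting atoms? C3 carries two methyl groups and no hydrogen, and in the product it is a quaternary carbon bearing the formyl group. C1 carries one hydrogen and the amino group, and in the product it holds two nitrogens and becomes a stereocentre. N7 has a methyl group and a hydrogen, and keeps both. C9 keeps its oxygen and its hydrogen.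

The open questions are these. How long are the two new bonds at the saddle point, and how stretched is the amide bond? Do the two new bonds show equal shares of their change, or is one further along? How high is the barrier for a four-membered arrangement like this, and how do the two sides compare?

The saddle point and the energies are the RGD1 data set's: electronic energies at B3LYP-D3/TZVP in the gas phase, each side as the set optimised it, each molecule on its own. The set assigned the saddle point to this reaction with a trained classifier and reports no path followed from it at a DFT level. Bond orders (Wiberg, IAO basis) and IAO charges are ours, at B3LYP-D3(BJ)/def2-SVP on the set's geometries.

Geometry comes next. The optimised saddle point has lengths of 1.69 Å for C9-C3 and 2.22 Å for N7-C1 and 1.57 Å for N7-C9 at the transition state. In terms of bond order I note a C9-C3 bond order of 0.72 and an N7-C1 bond order of 0.27.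

On the two new bonds: at the transition state, C9-C3 is further along than N7-C1. As shares, C9-C3 has made 75% of its change in bond order at the transition state, and N7-C1 has made 27% of its change in bond order. For the amide bond, N7-C9 has made 37% of its change in bond order. What about the former double bond? The calculation finds a C3-C1 bond order of 1.09.

Where does the saddle point sit between the two sides? Overall, the three forming and breaking bonds have made 47% of their change in bond order on average, and the transition state is central.

Now the energies. The forward direction has a barrier of 42.4 kcal/mol above the separate reactants. Comparing the two sides gives a reaction energy that comes to 2.1 kcal/mol. For the way back, the computed value is a reverse barrier of 40.2 kcal/mol above the product.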